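How high is the barrier for a fluorinated phenyl ring turning on its bond to a fused bicycle? The structure in question is this: `c1c(c(-c2n3n[c:2]([c:10]([c:1]3[cH:4]nn2)-[c:8]2[cH:9]c(cc[c:3]2[F:5])F)[O:7]Cc2ncnn2C)ccc1)F`. The neural network potential OrbMol v2 provided both energies and geometries. The moving part is the bond C10-C8, which joins the central carbon of the five-membered ring of the bicycle to the phenyl ring, and that ring holds a second fluorine on the carbon beside C9. What happens here is a biaryl-type turn through the plane. Next to the axis, C2 bears an ether oxygen, C1 belongs to a fused ring, C3 bears a fluorine and C9 bears a hydrogen. The ether oxygen O7 leads through a methylene group to a methylated five-membered ring with three nitrogens, and the six-membered ring of the bicycle, which bears H4, carries a further fluorophenyl ring that stays out of the motion. In the flat form C2 lines up with C9, and C1 with C3. A second flat form, C2 beside C3, was left out.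

The forecaster, seeing only the drawing and the motion, began from the contacts in the passage through the plane, where F5 was pushed toward H4 and H9 toward O7. That arrangement looked like the better way through, for it kept the fluorine away from the lone pairs of the oxygen, and each contact carried some weak polar attraction, the azine hydrogen H4 being acidic. The outward splay of the exocyclic angles at a five-membered ring promised further relief, yet F5 against H4 remained a tight peri-type contact that the ring bonds had to bend to tolerate. Conjugation between the electron-rich five-membered ring and the phenyl ring favoured some flattening, though not enough to win, and the forecaster settled on a clearly twisted minimum, perhaps a little more twisted for the ortho-type contacts acting on each side. The flat passage was then priced as steric strain minus regained conjugation. That placed the barrier above a simple unsubstituted biaryl and well below a doubly ortho-substituted case.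

Numbers mean gas-phase electronic energy, counted from the starting minimum. The turn about C10-C8 meets a barrier of 4.3 kcal/mol. The barrier rests on one starting conformer. For the barrier the forecast came to 4.5 kcal/mol, 0.2 kcal/mol too high. The end lies at 0.9 kcal/mol against the start, which counts as level. The geometry of the passage can be followed atom by atom. The angle between the two ring planes moves from about 40° through 1° in the transition structure to about 40°. The guess for the twist at the start, 45°, lay about 5° too wide. The torsion angle C2-C10-C8-C3 measures 179° at the saddle. At the saddle point, where C2 meets C9, O7···H9 is down to 2.07 Å. At the transition state, where C1 meets C3, H4···F5 is down to 2.02 Å. C10-C8 passes from 1.47 Å through 1.48 Å in the transition structure to 1.47 Å. At the transition state the angle C10-C8-C3 comes to 125°; it is 122° in the form it leaves and 122° in the form it reaches. The last word concerns the origin of these figures. The potential approximates ωB97M-V in def2-TZVPD.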